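`Fc1ccc([N:7]=[N+:9]=[N-:5])cc1.[CH2:2]=[CH2:1]`

The task is to trace the step from the azide and the alkene to the ring along its path, and to say where its transition state lies and how high its barrier stands.

Two bonds have to be made, N7-C2 and N5-C1, and no bond has to break outright, in the reaction `Fc1ccc([N:7]=[N+:9]=[N-:5])cc1.[CH2:2]=[CH2:1]>>Fc1ccc([N:7]2[N:9]=[N:5][CH2:1][CH2:2]2)cc1`. The step drawn here, read from left to right, is a 1,3-dipolar cycloaddition of an azide to an alkene.

Start with the azide, `Fc1ccc([N:7]=[N+:9]=[N-:5])cc1`. N7 is the nitrogen attached to the benzene ring, and the ring carries fluorine on the carbon opposite that attachment. N9 is the central nitrogen, with the formal positive charge, and N5 is the terminal nitrogen, with the formal negative charge. The alkene, `[CH2:2]=[CH2:1]`, has two methylene ends, C1 and C2, joined by a double bond. N7 takes C2 and N5 takes C1, so the chain of three nitrogens closes on the two carbons. The product `Fc1ccc(N2CCN=N2)cc1` holds a ring of five atoms.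

In the drawing, N7-N9 drops to a single bond and C2-C1 drops to a single bond. N7 then carries three single bonds: to the benzene ring, to N9 and to C2. N5 has one neighbour in the azide, N9, and two in the product, N9 and C1. N9 sits between N7 and N5 on both sides of the arrow. The formal charges on N9 and N5 are gone in the product, and each carbon of the new ring keeps its two hydrogens.

What remains is to follow these atoms through the step. Along the path the bonds change in one stage. The bond orders are of Wiberg's kind, in the IAO basis and the charges are IAO charges. What follows is electronic energy at B3LYP-D3(BJ)/def2-SVP in the gas phase, with each barrier counted from the complex of the two partners, wherever nothing else is named.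

The atoms to watch are N7 and C2, and N5 and C1: once 23% of the stretch of the path in which the bonds change lies behind, the electronic energy at B3LYP-D3(BJ)/def2-SVP in the gas phase has come to 13.2 kcal/mol above the complex of the two partners; N7-C2 measures 2.37 Å (bond order 0.13), N5-C1 measures 2.40 Å (0.14).

Where does the transition state lie? The transition state is reached at 46% of the stretch of the path in which the bonds change.

How high is the barrier at that point? The transition state carries a 17.0 kcal/mol barrier at B3LYP-D3(BJ)/def2-SVP in the gas phase, in electronic energy, above the complex of the two partners. Right beside it stands a 22.1 kcal/mol barrier at ωB97M-V/def2-TZVP//B3LYP-D3(BJ)/def2-SVP in the gas phase, in electronic energy, above the complex of the two partners.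

Is the transition state early or late? Early or late is judged here by the bond orders: on average the two forming bonds have come 35% of their way at the transition state (early under 40%, late over 60%), which makes it early; the place on the way, in per cent of the stretch, is a second measure.

The same two pairs, N7 with C2 and N5 with C1, come next: once 50% of the stretch of the path in which the bonds change lies behind, the electronic energy at B3LYP-D3(BJ)/def2-SVP in the gas phase has come to 16.8 kcal/mol above the complex of the two partners; N7-C2 measures 2.13 Å (bond order 0.36), N5-C1 measures 2.08 Å (0.43).

The path goes on beyond the point at 50% of that stretch: the energy there is still 42.0 kcal/mol above the minimum at the product end of the path. For the whole step, the calculation gives a -25.2 kcal/mol reaction energy at B3LYP-D3(BJ)/def2-SVP in the gas phase, in electronic energy, between the minima at the two ends of the path.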